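The reactant side holds two molecules: a ketene whose terminal carbon carries a methyl group and a chlorine, and an aldehyde with a methoxy-bearing stereocentre next to the carbonyl group. The whole change is `C[C:4](Cl)=[C:6]=O.CO[C@@H](C)[CH:7]=[O:9]>>CO[C@@H](C)[C@@H:7]1[C@:4](C)(Cl)[C:6](=O)[O:9]1`. As drawn, C4-C7 forms and C6-O9 forms, and the product is a four-membered lactone ring. Partner A is `C[C:4](Cl)=[C:6]=O`, which bears C4 and C6, and partner B is `CO[C@@H](C)[CH:7]=[O:9]`, which bears C7 and O9. Where the path begins, the two partners lie side by side in one complex.

The Wiberg bond orders (IAO basis, at B3LYP-D3(BJ)/def2-SVP) of the bonds that change, each at the reactant end of the path, at the transition state and at the product end: C4-C7 0.00, 0.35, 0.96; C6-O9 0.00, 0.22, 1.04; C4-C6 1.65, 1.29, 0.90; C7-O9 1.94, 1.46, 0.90. C4-C7 joins the chlorine-bearing carbon of the ketene to the aldehyde carbon, and C6-O9 joins the ketene carbonyl carbon to the aldehyde oxygen; at the transition state C4-C7, which forms, has gone through 37% of its change in bond order, the most among the bonds that form or break, and C6-O9, which forms, through 21%, the least.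

Atom by atom, the IAO charge, at B3LYP-D3(BJ)/def2-SVP, in e at the reactant end of the path, the transition state, the product end: C4 -0.20, -0.16, -0.02; C6 0.43, 0.51, 0.53; C7 0.27, 0.24, 0.09; O9 -0.36, -0.50, -0.35. O9 is the carbonyl oxygen of the aldehyde in the drawing and the ring oxygen of the lactone, bonded to C7 throughout; O9 is more negative at the transition state than at either end of the path: by 0.14 e than at the reactant end, by 0.15 e than at the product end. Summed without regard to sign, the charge on the labelled atoms is larger at the transition state than at either end of the path. For the ketene as one fragment, with its methyl group, its chlorine and its own carbonyl oxygen counted in, partner A as a whole bears a net charge of +0.15 e at the transition state: it has given up that much negative charge to the other partner. Reactant end of the path, transition state, product end: in that order, the sum of the Wiberg orders of the changing bonds that end at one atom: O9 (C6-O9 and C7-O9): 1.94, 1.68, 1.94, the transition state's the lowest of the three. Where a labelled atom with two or more changing bonds is more negative at the transition state than at either end of the path, the sum of these bonds' orders is lowest at the transition state, by 0.10 or more against both ends, in 95 of every 100 such atoms in the steps computed for this set as this one was, neither lowest nor highest by that much in 5, and highest in 0; O9 belongs to the 95 with the lowest sum at the transition state. For the closure of the lactone ring the calculation gives a 21.6 kcal/mol barrier in electronic energy above the separated molecules at ωB97M-V/def2-TZVP//B3LYP-D3(BJ)/def2-SVP in the gas phase.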